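In `COc1cccc([N:7]=[N+:5]=[N-:1])c1.O=[N+]([O-])[CH:3]=[CH2:2]>>COc1cccc([N:7]2[N:5]=[N:1][CH2:2][C@@H:3]2[N+](=O)[O-])c1` the bonds to be made are N7-C3 and N1-C2.

The step drawn here, read from left to right, is a 1,3-dipolar cycloaddition of an azide to an alkene.

N7 carries the aryl ring, C3 carries the nitro group and C2 is the methylene end. C3-C2 drops to a single bond, and N7-N5 drops to a single bond. The product holds a ring of five atoms: N7, N5, N1, C2 and C3.

How high is the saddle point on the way there? One saddle point can be quoted as several numbers, so which kind of energy is meant, and from which starting point is it counted?

One convention comes first: what follows is electronic energy at ωB97M-V/def2-TZVP on geometries from B3LYP-D3(BJ)/def2-SVP in the gas phase, with each barrier counted from the separated molecules, wherever nothing else is named. The calculation gives a barrier of 16.2 kcal/mol above the separated molecules, in electronic energy at ωB97M-V/def2-TZVP//B3LYP-D3(BJ)/def2-SVP in the gas phase.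

What does the zero-point energy do to that figure? The saddle point now lies at a barrier of 17.4 kcal/mol above the separated molecules, in electronic energy with zero-point energy at ωB97M-V/def2-TZVP//B3LYP-D3(BJ)/def2-SVP in the gas phase. And in enthalpy? Here the step has a barrier of 16.8 kcal/mol above the separated molecules, in enthalpy at ωB97M-V/def2-TZVP//B3LYP-D3(BJ)/def2-SVP in the gas phase.

Next comes the free energy. Its difference between the transition state and the chosen starting point, at a given temperature and standard state, is the activation term that enters the rate of a step. For this kind the step has a barrier of 30.4 kcal/mol above the separated molecules, in free energy (harmonic, 1 atm) at ωB97M-V/def2-TZVP//B3LYP-D3(BJ)/def2-SVP in the gas phase.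

What of the low modes? Treated after Grimme, they leave the step with a barrier of 31.4 kcal/mol above the separated molecules, in free energy (low modes after Grimme, 1 atm) at ωB97M-V/def2-TZVP//B3LYP-D3(BJ)/def2-SVP in the gas phase.

And the standard state? With harmonic modes the step shows a barrier of 28.5 kcal/mol above the separated molecules, in free energy (harmonic, 1 M) at ωB97M-V/def2-TZVP//B3LYP-D3(BJ)/def2-SVP in the gas phase. With the low modes after Grimme it shows a barrier of 29.5 kcal/mol above the separated molecules, in free energy (low modes after Grimme, 1 M) at ωB97M-V/def2-TZVP//B3LYP-D3(BJ)/def2-SVP in the gas phase.

So far every figure starts from the separated molecules. What if the count starts from the complex of the two partners, the minimum at the reactant end of the path? The electronic energy then puts the saddle point at a barrier of 23.0 kcal/mol above the complex of the two partners, in electronic energy at ωB97M-V/def2-TZVP//B3LYP-D3(BJ)/def2-SVP in the gas phase. Free energy with the low modes after Grimme places it at a barrier of 24.7 kcal/mol above the complex of the two partners, in free energy (low modes after Grimme, 1 atm) at ωB97M-V/def2-TZVP//B3LYP-D3(BJ)/def2-SVP in the gas phase.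

How far apart do the two zeros lie? Counted from the complex of the two partners the barrier in electronic energy at B3LYP-D3(BJ)/def2-SVP in the gas phase is 9.7 kcal/mol higher than counted from the separated molecules. The depth of the complex is no sharp number here: in a double-zeta basis close partners borrow each other's basis functions, and that lowers both the complex and the transition state by a few kcal/mol against the separated molecules.

Where does the step lead? The path has a reaction energy that comes to -25.3 kcal/mol between the minima at the two ends of the path, in electronic energy at ωB97M-V/def2-TZVP//B3LYP-D3(BJ)/def2-SVP in the gas phase. The step shows a reaction energy that comes to -19.7 kcal/mol between the minima at the two ends of the path, in electronic energy at B3LYP-D3(BJ)/def2-SVP in the gas phase.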